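The cyclopropyl member is drawn as `CO[C:9]([O:5][C@@H:8](C1CC1)[CH:1]=[CH2:2])=[CH2:3]>>CO[C:9](=[O:5])[CH2:3][CH2:2]/[CH:1]=[CH:8]\C1CC1`, the propanoyl member as `CCC(=O)[C@@H:8]([CH:1]=[CH2:2])[O:5][C:9](OC)=[CH2:3]>>CCC(=O)/[CH:8]=[CH:1]\[CH2:2][CH2:3][C:9](OC)=[O:5]`. Taken from left to right as drawn, the one reaction is a Claisen-type [3,3]-sigmatropic rearrangement of an allyl vinyl or allyl aryl ether, sulfide or amine and so is the other.

One group separates the two structures: the group on C8, a cyclopropyl ring in the cyclopropyl member and a propanoyl group in the propanoyl member. On each left-hand side stands an ether. Its oxygen O5 links C8, which also carries a hydrogen and the vinyl unit of C1 and C2, to C9, which bears a methoxy group and the methylene end C3. On each right-hand side stands an open-chain methyl ester, with C9 as its carbonyl carbon and O5 as its carbonyl oxygen. The bond changes are the same in both members. C3-C2 forms and O5-C8 breaks. C9-O5 rises to a double bond, and C8-C1 rises to a double bond. C3-C9 drops to a single bond, and C1-C2 drops to a single bond. The changed group stands on C8 on both sides, directly on an atom whose bonds change: on the left C8 is bonded to O5, and on the right it is one end of the C8-C1 double bond. In the cyclopropyl member a ring carbon is the atom bonded to C8. In the propanoyl member that atom is the ketone carbonyl carbon, with the ethyl end of the group beyond it.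

What is compared throughout is the electronic reaction energy in the gas phase; the same structures, those optimised at B3LYP-D3(BJ)/def2-SVP, are used at both levels; both reaction energies are defined alike: the difference between the reactant and the product, each at its lowest located minimum, with the left-hand side subtracted; lower means further towards the negative; at 1.0 kcal/mol or less apart, two reaction energies are too close to call. At B3LYP-D3(BJ)/def2-SVP the reaction energy of the cyclopropyl member is -36.8 kcal/mol and that of the propanoyl member -39.1 kcal/mol: a difference of 2.3 kcal/mol, and the propanoyl member lies lower. At ωB97M-V/def2-TZVP the cyclopropyl member shows a reaction energy of -36.5 kcal/mol, the propanoyl member one of -36.9 kcal/mol, 0.4 kcal/mol from each other: no lower member is named. Run the propanoyl member's reaction forwards and the cyclopropyl member's backwards, on paper: the energy of that exchange is the propanoyl member's reaction energy less the cyclopropyl member's. The cyclopropyl member's reaction energy shifts by +0.3 kcal/mol between B3LYP-D3(BJ)/def2-SVP and ωB97M-V/def2-TZVP; the propanoyl member's shifts by +2.2 kcal/mol; with its sign, the difference is -2.3 kcal/mol before and -0.4 kcal/mol after the change, 1.9 kcal/mol apart. In this class, where 1,459 pairs of 1,490 reactions are counted, by size, reaction energies shift by 1.1 kcal/mol in the median and differences change by 0.7 kcal/mol; eight in ten differences change by no more than 1.5 kcal/mol; for the 1,071 pairs that can be ranked at B3LYP-D3(BJ)/def2-SVP, the ranking at ωB97M-V/def2-TZVP is the same in 929, reversed in 1 and too close to call in 141; this pair is part of that count. In the case of one more pair from this class, the difference at B3LYP-D3(BJ)/def2-SVP serves as the estimate at ωB97M-V/def2-TZVP, to within 1.5 kcal/mol eight times out of ten; of the 1,071 ranked pairs the ranking survives in 929; one reaction energy alone shifts by 1.1 kcal/mol in the median, more than the 0.7 kcal/mol of a difference but short of double; what is measured is the change of level, not the error of either level. The rule, applied to this pair, misses by 1.9 kcal/mol, outside the 1.5 kcal/mol allowed; and a ranking is possible at B3LYP-D3(BJ)/def2-SVP (the propanoyl member lower) but not at ωB97M-V/def2-TZVP.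

How often such an estimate holds was counted on some computed cases of the class; for further cases it may hold less often.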